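I start with what the forecaster could see. It had the two drawn structures, the list of bonds that change, the method and the medium. It had no energy, no length, no bond order. I put myself in the same seat and read the structures.

The reactant is `C=[C:1](N)[CH2:7][C:4](N)=[O:3]`. C1 is a vinyl carbon that bears an amino group. C1 is joined to the methylene carbon C7. C7 is joined to C4, the carbon of the amide group, and C4 carries O3. The product is `C=[C:1](N)[O:3][C:4](N)=[CH2:7]`. Now C1 hangs on O3. So C1 has moved from one end of the chain C7, C4, O3 to the other. C1-O3 forms. C7-C1 breaks. C7-C4 rises to a double bond. C4-O3 drops to a single bond. The reacting atoms C1, C7, C4 and O3 close a ring of four atoms at the transition state.

Now the forecaster's reasoning, kept short. The forecaster reasoned that a thermal four-centre shift of carbon to oxygen is a forbidden kind of process and should therefore cost a lot. It thought that the substituents would soften this. The forecaster pictured positive charge building on C1 next to its amino group, and it pictured negative charge spread over the chain from C7 to O3. O3 would then attack C1 while the old bond stretches. The forecaster argued that this polarisation should bring the barrier down, but that the four-membered arrangement and the reorganisation of the bonds would still be costly. For the geometry it reasoned that the migrating carbon should lie roughly midway between C7 and O3, so both partial bonds should be long. The forecaster expected the step to cost energy overall, so it expected the new bond to oxygen to be somewhat more developed than a symmetric picture would give. It judged that both bonds would be about equally far along, and it guessed a central transition state.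

I turn to the calculation, geometry first. There is one saddle point, with a single imaginary frequency of 625i cm-1. I take the new bond to oxygen. The optimised saddle point has C1-O3 at 1.88 Å at the transition state. The forecast of 1.95 Å for C1-O3 was 0.07 Å too long, which counts as a hit. For scale, the finished bond shows C1-O3 at 1.38 Å at the product end of the path.

Then the old carbon-carbon bond. It starts with C7-C1 at 1.51 Å at the reactant end of the path. At the saddle point I find C7-C1 at 2.17 Å at the transition state. On this length, the forecast of 2.15 Å for C7-C1 was 0.02 Å too short, which counts as a hit.

Which of the two stretches moves along the imaginary mode? Of the stretching of the two forming and breaking bonds in the imaginary mode, C1-O3 makes up 57%.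

Next question: how far has each bond come? I need a convention for that: charges are IAO charges and bond orders are Wiberg bond orders in the IAO basis, at B3LYP-D3(BJ)/def2-SVP. The bond to oxygen has a C1-O3 bond order of 0.40 at the transition state, and the bond being given up has a C7-C1 bond order of 0.37. Counted as progress, C1-O3 has covered 40% of the way to its product bond order, and C7-C1 has covered 63% of the way to its product bond order. By this measure the bonds are less evenly advanced than the forecaster guessed, with the breaking of C7-C1 ahead of the forming of C1-O3. On average the two forming and breaking bonds stand at 51% of their change in bond order. Where the saddle point lies: the blind forecast that the transition state would be central holds: the saddle point is central.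

The two bonds of the chain that only change order come next. The calculation shows a C7-C4 bond order of 1.17 at the transition state and a C4-O3 bond order of 1.38. As for the course of the path, along the path the bonds change in one stage.

Only the energy is left. The convention comes in here: unless something else is named, an energy here is an electronic energy at ωB97M-V/def2-TZVP on geometries from B3LYP-D3(BJ)/def2-SVP in the gas phase, and a barrier is counted from the minimum at the reactant end of the path. The two ends of the path are separated by a reaction energy in electronic energy between the minima at the two ends of the path at ωB97M-V/def2-TZVP//B3LYP-D3(BJ)/def2-SVP in the gas phase that comes to 33.8 kcal/mol. Now the climb to the saddle point. One functional yields a barrier in electronic energy above the minimum at the reactant end of the path at B3LYP-D3(BJ)/def2-SVP in the gas phase that comes to 89.6 kcal/mol. A second one yields a barrier in electronic energy above the minimum at the reactant end of the path at M06-2X/def2-TZVP//B3LYP-D3(BJ)/def2-SVP in the gas phase that comes to 92.8 kcal/mol. The third result is a barrier in electronic energy above the minimum at the reactant end of the path at ωB97M-V/def2-TZVP//B3LYP-D3(BJ)/def2-SVP in the gas phase that comes to 91.6 kcal/mol. The blind forecast of 46.0 kcal/mol for the barrier in electronic energy above the minimum at the reactant end of the path at ωB97M-V/def2-TZVP//B3LYP-D3(BJ)/def2-SVP in the gas phase was 45.6 kcal/mol too low.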